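Which bonds have to be made and broken between the two sides of `CC(C)[C@@]1(C)C[C@H:8]2[C:2](=O)[O:6][C@@H:5]1[CH:1]=[CH:3]2>>O=[C:2]=[O:6].CC(C)[C@@]1(C)C[CH:8]=[CH:3][CH:1]=[CH:5]1`?

The step drawn here, read from left to right, is a retro-Diels-Alder loss of carbon dioxide from the bicyclic adduct of a 2-pyrone and an alkene.

Two bonds break, C8-C2 and C5-O6, and no new bond joins atoms that were apart.

Where do these two bonds sit in the reactant? C8 and C5 are its bridgeheads, joined by three bridges of two atoms each: C2 and O6, the ester link, with C2 carrying the carbonyl oxygen; C3 and C1, the carbon-carbon double bond; and a methylene with a quaternary carbon. C8 bears one hydrogen and the methylene. C5 bears one hydrogen and the quaternary carbon, which carries a methyl and an isopropyl group.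

What is new on the product side? C2 and O6 depart with the carbonyl oxygen as carbon dioxide, in which C2-O6 rises to a double bond. The six remaining ring carbons make a cyclohexadiene: C8-C3 and C1-C5 each rise to a double bond, and C3-C1 drops to a single bond. C8 and C5 are now alkene carbons, each with its one hydrogen.

Barriers from the reactant at its lowest located minimum, in electronic energy, in the gas phase, on geometries optimised at B3LYP-D3(BJ)/def2-SVP.

The barrier of this step: 32.6 kcal/mol at B3LYP-D3(BJ)/def2-SVP; 29.8 kcal/mol at B3LYP-D3(BJ)/def2-TZVP; the move, -2.8 kcal/mol.

The class's own record, 244 steps computed alike: a median move of -2.4 kcal/mol, eight of ten from -3.0 kcal/mol to -1.9 kcal/mol: this step lies inside that span.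

A next step of this class computed alike: its barrier at B3LYP-D3(BJ)/def2-SVP plus the class's median, give or take 0.6 kcal/mol, is what to expect at B3LYP-D3(BJ)/def2-TZVP: it held in eight of ten or more of these steps.

Left as it stands, this step's 32.6 kcal/mol at B3LYP-D3(BJ)/def2-SVP lies 2.8 kcal/mol from its barrier at B3LYP-D3(BJ)/def2-TZVP; adding the median gives 30.2 kcal/mol and leaves 0.4 kcal/mol: within the allowance.

This step belongs to the 244 steps counted. With the geometries unchanged, a better level, ωB97M-V/def2-TZVP, gives this step a barrier of 39.7 kcal/mol.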